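The forecaster thought at once of the four-membered lactone ring in the drawing, and you should start there too. Here is the step on the board: `CC[C@@:9]1(c2ccc(Br)cc2)[CH2:2][C:8](=O)[O:7]1>>CC[C:9](c1ccc(Br)cc1)=[CH2:2].O=[C:8]=[O:7]`. The step drawn here, read from left to right, is a loss of carbon dioxide from a beta-lactone ([2+2] cycloreversion to an alkene).

What can you read off the left-hand structure? The lactone ring has four atoms. Going round it, you meet C9, C2, C8 and O7. C9 carries an ethyl group and a para-bromophenyl group, and C8 carries the carbonyl oxygen. Two ring bonds have to go: C2-C8 breaks and C9-O7 breaks. On the right-hand side, C2-C9 rises to a double bond, and O7-C8 rises to a double bond in carbon dioxide.

Now put yourself in the forecaster's place, with only these drawings in front of you. Do the two ring bonds go in step? The forecaster reasoned that stretching C9-O7 would put partial positive charge on C9. It argued that the aryl ring and the alkyl group would stabilize that charge. It also reasoned that the departing oxygen would carry negative charge comfortably in a carboxylate-like fragment. The forecaster judged that C2-C8 would have less to gain from charge separation. C9-O7 was therefore expected to run ahead, while C2-C8 should lag, lengthened but still partly bonded. Each of the two bonds received its own forecast length on that reasoning.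

How high should the barrier be? The forecaster reasoned that two ring bonds would have to break before the new double bonds were complete, and that this would keep the barrier up. It expected the aryl group at C9 to bring the barrier down from what an unsubstituted ring would demand.

And where on the path should the saddle point lie? The forecaster argued that opening the ring and releasing carbon dioxide would make the step strongly downhill. It reasoned that the lagging bond would then place the saddle point before the midpoint, but that the leading bond would already be far extended. Weighing the two, the forecaster concluded that the transition state would be central.

So much for the reasoning; let us open the calculation. The level is M06-2X/def2-TZVP//B3LYP-D3(BJ)/def2-SVP in the gas phase and the energies are given in free energy (harmonic, 1 M), unless something else is named; a barrier is counted from the reactant at its lowest located minimum. How high is the climb, then, and what do you get from each method? Keeping the structures of the saddle point and of the minima on both sides as B3LYP-D3(BJ)/def2-SVP gave them, the barrier in free energy (harmonic, 1 M) above the reactant at its lowest located minimum in the gas phase is 29.3 kcal/mol at B3LYP-D3(BJ)/def2-SVP, 29.3 kcal/mol at B3LYP/6-31G(d), 28.5 kcal/mol at B3LYP-D3(BJ)/6-31G(d), 31.5 kcal/mol at PBE0-D3(BJ)/def2-TZVP and 36.1 kcal/mol at M06-2X/def2-TZVP. The blind forecast of 31.0 kcal/mol for the barrier in free energy (harmonic, 1 M) above the reactant at its lowest located minimum at M06-2X/def2-TZVP//B3LYP-D3(BJ)/def2-SVP in the gas phase was 5.1 kcal/mol too low.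

Now for the geometry, one ring bond at a time. The lactone starts with C2-C8 at 1.52 Å at the reactant end of the path, and the saddle point has C2-C8 at 1.70 Å at the transition state. The forecast of 1.95 Å for C2-C8 was 0.25 Å too long.

What about the carbon-oxygen bond of the ring? The lactone has C9-O7 at 1.49 Å at the reactant end of the path, and the saddle point has C9-O7 at 2.29 Å at the transition state. For this distance, the forecast of 2.15 Å for C9-O7 was 0.14 Å too short, which counts as a hit.

Lengths are one measure, so let us take a second one. By bond order is meant the Wiberg bond order in the IAO basis, by charge the IAO charge, at B3LYP-D3(BJ)/def2-SVP. At the saddle point you find C2-C8 with a bond order of 0.67 at the transition state and C9-O7 with a bond order of 0.13. Beside them stand C2-C9 with a bond order of 1.17 and O7-C8 with a bond order of 1.49.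

What is the sequence along the path? Along the path C9-O7 changes before C2-C8, and along the path the bonds change in one stage.

How far has each breaking bond come by the saddle point? C2-C8 has covered 30% of the way to its product bond order at the transition state, and C9-O7 has covered 85% of the way to its product bond order. The two breaking bonds have made 57% of their change in bond order on average, and the saddle point has a synchronicity of 0.52 at the transition state. The blind forecast that the transition state would be central holds: this is a central transition state.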